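How high is the barrier here? Start with the drawing, before you touch any energy. Here is the molecule: `[OH:9][C@H:11]1[C@@H:6]([C@@H:2]([CH2:7][NH:3][C@@H:1]1[CH2:5]O[C@@H]1[C@@H]([C@@H](O)[C@H](O)[C@H](O1)CO)O)[OH:10])[OH:8]`. A neural network potential named OrbMol v2 provided both energies and geometries. What do you see? The ring C1-C11-C6-C2-C7-N3 holds one nitrogen, N3, which carries H3 and is bonded to both C1 and C7. Hydroxyl groups sit on the neighbouring carbons C11, C6 and C2, through O9, O8 and O10, while C7 carries hydrogens alone. On C1 hangs C5, a methylene group whose oxygen leads out to a sugar ring with its own hydroxyl groups and a hydroxymethyl arm. That sugar ring lies outside the moving part. The drawing gives you the connections and the stereocentres, yet it leaves the fold of the ring open. The motion is a piperidine ring passing out of its chair. Which chair do you start from? The chair is the one in which C5 on C1 is equatorial, O9 on C11 is equatorial, O8 on C6 is equatorial, O10 on C2 is axial and H3 on N3 is axial. Is it the lower chair? Whether this chair is the lower of the two was not computed. Where does the ring arrive? The ring begins as a chair and finishes as a twist-boat. How deep is the pucker at each point? In the chair the total pucker of the ring is 0.54 Å, at the top 0.59 Å, in the twist-boat 0.78 Å. What happens around the nitrogen? In the chair the sum of the three bond angles at N3 is about 335°, at the top 346°, in the twist-boat about 340°. The potential was built to copy ωB97M-V/def2-TZVPD. Now turn to the energies. Barriers start from the starting form, in gas-phase electronic energy. The ring pays a climb of 10.2 kcal/mol to the saddle point. The path began from one starting conformer. The end lies 7.2 kcal/mol above the start. The twist-boat then faces 3.0 kcal/mol for the reverse step. This is the first leg of a ring inversion; the way on to the other chair was not computed.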